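`C[C:7](C)=[CH:10][N+](=O)[O-].CC(C)[C:5](=[O:8])[O:9][OH:3]>>C[C:7]1(C)[C@@H:10]([N+](=O)[O-])[O:3]1.CC(C)[C:5]([OH:8])=[O:9]`

`C[C:7](C)=[CH:10][N+](=O)[O-].Fc1c(F)c(F)c([C:5](=[O:8])[O:9][OH:3])c(F)c1F>>C[C:7]1(C)[C@@H:10]([N+](=O)[O-])[O:3]1.Fc1c(F)c(F)c([C:5]([OH:8])=[O:9])c(F)c1F`

Each of the two reactions drawn here, read from left to right, is an epoxidation of an alkene by a peracid (the Prilezhaev reaction).

The alkene is the same in the isopropyl member and in the pentafluorophenyl member: C7 carries two methyl groups, C10 carries a hydrogen and a nitro group, and a double bond joins C7 and C10. The reacting end of the peracid is also common to both: C5 bears the carbonyl oxygen O8 and the oxygen O9, O9 is bonded to O3, and O3 carries the hydrogen H3. The bond changes are the same in both members. O3 forms new bonds to C7 and to C10, and C7-C10 drops to a single bond. O3-O9 breaks, O3-H3 breaks, and H3 forms a new bond to O8. C5-O8 drops to a single bond, while O9-C5 rises to a double bond. The one group that differs stands on C5: in the isopropyl member it is an isopropyl group, bonded through its central carbon, and in the pentafluorophenyl member it is a pentafluorophenyl group, a benzene ring with five fluorine atoms, bonded through a ring carbon. C5 keeps the same three neighbours, and O8 and O9, each next to it, are atoms that gain or lose a bond. The products are one epoxide, with O3 in a ring with C7 and C10, the same in both members, and the carboxylic acid of each peracid.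

At 1.0 kcal/mol or less a gap counts as too close to call; the geometries come from the gas phase for both media; all barriers here are electronic energies from one level, B3LYP-D3(BJ)/def2-SVP; both members' barriers are counted from the separated molecules.

In the gas phase, the isopropyl member has a barrier of 15.4 kcal/mol and the pentafluorophenyl member one of 13.1 kcal/mol, a gap of 2.3 kcal/mol with the pentafluorophenyl member as the lower.

The barriers in a conductor-like polarizable continuum model of toluene are 15.3 kcal/mol for the isopropyl member and 12.4 kcal/mol for the pentafluorophenyl member; the pentafluorophenyl member's is the lower by 2.9 kcal/mol.

Going from the gas phase to the conductor-like model of toluene, the barrier of the isopropyl member moves by -0.1 kcal/mol, that of the pentafluorophenyl member by -0.7 kcal/mol; the pentafluorophenyl member's barrier less the isopropyl member's makes a gap of -2.3 kcal/mol before the change and of -2.9 kcal/mol after, a move of 0.6 kcal/mol.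

Across 549 counted pairs of 402 reactions in this class, a single barrier moves by a median of 0.8 kcal/mol, the gap of a pair by a median of 0.3 kcal/mol, signs left aside; eight of ten gaps keep within 0.7 kcal/mol; the order that is called in the gas phase, in 388 pairs, stands in the conductor-like model of toluene in 357, is turned round in none and is too close to call in 31; this pair is among those counted.

With a further pair of the class in view, the gap in the conductor-like model of toluene is usually found within 0.7 kcal/mol of the gap in the gas phase; a barrier by itself moves by 0.8 kcal/mol in the median, at least twice as far as a gap (0.3 kcal/mol); these numbers are on the change of medium alone, not on how true the continuum model is.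

Here the gap moves by 0.6 kcal/mol and so lies within the 0.7 kcal/mol that eight of ten keep; the order of the two holds, with the pentafluorophenyl member the lower in the gas phase as in the conductor-like model of toluene.

How often such an estimate holds was counted on some computed cases of the class; for further cases it may hold less often.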